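`O=[c:7]1[o:4][c:8](-c2ccc(-c3cccc(F)c3)cc2)[n:5][s:1]1`

Let us start with what the drawing gives us. We have a five-membered ring of S1, C7, O4, C8 and N5. C7 carries the exocyclic carbonyl oxygen and is bonded to S1 and O4. C8 is bonded to O4 and N5, and it carries a phenyl ring with a second ring in the para position; that far ring has a fluorine meta to the link between the rings. We write the step on the board: `O=[c:7]1[o:4][c:8](-c2ccc(-c3cccc(F)c3)cc2)[n:5][s:1]1>>O=[C:7]=[O:4].Fc1cccc(-c2ccc([C:8]#[N+:5][S-:1])cc2)c1`.

The step drawn here, read from left to right, is a loss of carbon dioxide from a 1,3,4-oxathiazol-2-one to a nitrile sulfide.

Two ring bonds break, C8-O4 and S1-C7. On the right, C8-N5 is drawn as a triple bond and C7-O4 as a double bond.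

From these structures one would expect a ring that is not hard to distort. The forecaster reasoned that the very stable carbon dioxide would help both the transition state and the overall energy. It reasoned that the nitrile sulfide would be a high-energy dipole with a weak nitrogen-sulfur bond. It judged that the remote fluorinated biphenyl would change neither number much. The forecaster concluded that the cost of the dipole would outweigh the release of carbon dioxide, which would leave the step uphill.

We fix the convention on the board: energies are given in electronic energy at ωB97M-V/def2-TZVP//B3LYP-D3(BJ)/def2-SVP in the gas phase, unless something else is named, and a barrier is counted from the reactant at its lowest located minimum. The calculation places the saddle point at a 41.5 kcal/mol barrier in electronic energy above the reactant at its lowest located minimum at ωB97M-V/def2-TZVP//B3LYP-D3(BJ)/def2-SVP in the gas phase. The blind forecast of 31.0 kcal/mol for the barrier in electronic energy above the reactant at its lowest located minimum at ωB97M-V/def2-TZVP//B3LYP-D3(BJ)/def2-SVP in the gas phase came out 10.5 kcal/mol too low.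

Now we walk through the kinds of energy. Next on the board comes a 39.5 kcal/mol barrier in electronic energy with zero-point energy above the reactant at its lowest located minimum at ωB97M-V/def2-TZVP//B3LYP-D3(BJ)/def2-SVP in the gas phase. The following line carries a 40.0 kcal/mol barrier in enthalpy above the reactant at its lowest located minimum at ωB97M-V/def2-TZVP//B3LYP-D3(BJ)/def2-SVP in the gas phase.

The free energy of activation is the free-energy difference between the saddle point and the reactant, the quantity that enters the rate of the step. Here we write down a 38.1 kcal/mol barrier in free energy (harmonic, 1 atm) above the reactant at its lowest located minimum at ωB97M-V/def2-TZVP//B3LYP-D3(BJ)/def2-SVP in the gas phase. The low modes get their own treatment, which brings us to a 38.6 kcal/mol barrier in free energy (low modes after Grimme, 1 atm) above the reactant at its lowest located minimum at ωB97M-V/def2-TZVP//B3LYP-D3(BJ)/def2-SVP in the gas phase. The standard state enters next, with a 38.1 kcal/mol barrier in free energy (harmonic, 1 M) above the reactant at its lowest located minimum at ωB97M-V/def2-TZVP//B3LYP-D3(BJ)/def2-SVP in the gas phase. Beside it we put a 38.6 kcal/mol barrier in free energy (low modes after Grimme, 1 M) above the reactant at its lowest located minimum at ωB97M-V/def2-TZVP//B3LYP-D3(BJ)/def2-SVP in the gas phase.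

Where do we begin the count? The end of the path is a starting point of its own, and from it we count a 41.5 kcal/mol barrier in electronic energy above the minimum at the reactant end of the path at ωB97M-V/def2-TZVP//B3LYP-D3(BJ)/def2-SVP in the gas phase.

Now we follow the step to where it leads. The path spans a 17.5 kcal/mol reaction energy in electronic energy between the minima at the two ends of the path at ωB97M-V/def2-TZVP//B3LYP-D3(BJ)/def2-SVP in the gas phase. We also write an 8.5 kcal/mol reaction energy in electronic energy between the minima at the two ends of the path at B3LYP-D3(BJ)/def2-SVP in the gas phase. Our last entry is a 22.0 kcal/mol reaction energy in electronic energy between the separate, relaxed molecules of the two sides at ωB97M-V/def2-TZVP//B3LYP-D3(BJ)/def2-SVP in the gas phase. The blind forecast of 12.0 kcal/mol for the reaction energy in electronic energy between the separate, relaxed molecules of the two sides at ωB97M-V/def2-TZVP//B3LYP-D3(BJ)/def2-SVP in the gas phase came out 10.0 kcal/mol too low.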